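`CC(=O)[N-:4][N+:5](C)=[CH2:3].O=C[CH:2]=[CH2:7]`

The bonds in play are C3-C7, N4-C2, C3-N5 and C7-C2, in the reaction drawn as `CC(=O)[N-:4][N+:5](C)=[CH2:3].O=C[CH:2]=[CH2:7]>>CC(=O)[N:4]1[N:5](C)[CH2:3][CH2:7][C@H:2]1C=O`. The step drawn here, read from left to right, is a 1,3-dipolar cycloaddition of an azomethine imine to an alkene.

On the left stand two molecules. The azomethine imine `[CH2:3]=[N+:5](C)[N-:4]C(C)=O` offers a chain of three reacting atoms: C3, a methylene end, is double-bonded to N5, and N5 is singly bonded to N4. N5 carries a formal positive charge and N4 a formal negative charge. The alkene `[CH2:7]=[CH:2]C=O` offers two reacting atoms, C2 and C7, joined by a double bond. On the right stands one molecule, the product `CC(=O)[N:4]1[C@H:2](C=O)[CH2:7][CH2:3][N:5]1C`, with a five-membered ring of N4, N5, C3, C7 and C2.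

Now the bookkeeping, bond by bond. C3-C7 forms, joining the methylene end of the azomethine imine to the methylene end of the alkene. N4-C2 forms, joining the negatively charged nitrogen to the alkene carbon that carries the aldehyde. Nothing is cut outright on this drawing. C3-N5 drops to a single bond, and C7-C2 drops to a single bond. N4 and N5 stay joined, and the product carries neither formal charge.

Next, what sits on each reacting atom. N4 bears an acetyl group. N5 bears a methyl group. C3 bears two hydrogens and no other substituent, and C7 is likewise a bare methylene. C2 bears one hydrogen and a formyl group. In the product, C3 and C7 are ring methylene groups, and C2 is the one stereocentre, drawn with a defined configuration. N4 has N5 and C2 as its ring neighbours, so the acetyl group stands next to both the methyl group and the formyl group.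

The transition state in the calculation is endo, with the formyl group s-cis to the C7-C2 double bond. A path was followed from that saddle point down to both ends. How far along have the two new bonds come at that point?

At B3LYP-D3(BJ)/def2-SVP in the gas phase: electronic energies, counted from the complex of the two partners; a bond's progress is the share made of its change in Wiberg bond order between the path's two ends. 4.7 kcal/mol up to the saddle point, -35.2 kcal/mol from end to end of the path. At the saddle point C3-C7 measures 2.11 Å (bond order 0.41) and N4-C2 measures 2.46 Å (bond order 0.18). The 120 steps of its class, computed alike, have a median of 31% for how far the two forming bonds have come at the saddle point, and eight of ten lie between 27% and 34%; here it is 28% on the mean: this step lies at the lower edge of that span. Cut in two at their median reaction energy, -37.5 kcal/mol, these steps part so: the more downhill half has its saddle points at a median of 31%, the other half at 32%: in this class the two halves do not part clearly; this step is of the less downhill half. Three classes computed alike, in the order of their median reaction energies, each with that median and with the median of how far the bonds have come at its saddle points: this step's class, 120 steps: -37.5 kcal/mol, 31%; a [2+2] cycloaddition of a ketene with a carbonyl compound to a beta-lactone, 342 steps: -30.7 kcal/mol, 34%; a 1,3-dipolar cycloaddition of nitrous oxide to an alkene, 71 steps: +0.9 kcal/mol, 42%. At the more reliable ωB97M-V/def2-TZVP the median reaction energy for the 1,3-dipolar cycloaddition of nitrous oxide to an alkene would be about -5 kcal/mol in place of +0.9 kcal/mol, so over half of the steps counted for it are downhill, not uphill.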